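The cyanomethyl member: `N#CC[C@H:7]1[CH2:5][C:2](=O)[O:9]1>>N#CC[CH:7]=[CH2:5].O=[C:2]=[O:9]`. The 4-pyridyl member: `O=[C:2]1[CH2:5][C@H:7](c2ccncc2)[O:9]1>>O=[C:2]=[O:9].c1cc([CH:7]=[CH2:5])ccn1`. Each of the two reactions drawn here, read from left to right, is a loss of carbon dioxide from a beta-lactone ([2+2] cycloreversion to an alkene).

Both reactions start from the same four-membered lactone ring, and both end in carbon dioxide and a terminal alkene. The ring runs from the carbonyl carbon C2 through the methylene carbon C5 and the stereocentre C7 to the ring oxygen O9, which closes back on C2. C2 also bears an exocyclic carbonyl oxygen, and C7 bears one hydrogen and the group that varies. Two bonds break in each reaction, C5-C2 and C7-O9, and the drawing shows no new bond between atoms that were unbonded. C5-C7 rises to a double bond, and O9-C2 rises to a double bond. C2, O9 and the exocyclic oxygen leave as carbon dioxide. The changed group sits directly on C7, a ring atom whose bond to O9 breaks. In the cyanomethyl member it is a methylene carbon carrying a cyano group, which that methylene carbon separates from C7. In the 4-pyridyl member it is a six-membered pyridine ring, joined to C7 through the ring carbon opposite the nitrogen. The alkene product is allyl cyanide from the cyanomethyl member and a vinylpyridine from the 4-pyridyl member, each with C7 and C5 as its double-bonded carbons.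

Which barrier is the lower is said only for gaps over 1.0 kcal/mol; the zero of both barriers is the reactant at its lowest located minimum; each structure is the one optimised in the gas phase, with the solvent model added by a single-point calculation; the barriers are given in electronic energy, all of them at B3LYP-D3(BJ)/def2-SVP. The cyanomethyl member's barrier stands at 40.7 kcal/mol and the 4-pyridyl member's at 35.2 kcal/mol in the gas phase: the 4-pyridyl member has the lower barrier, by 5.5 kcal/mol. In a conductor-like polarizable continuum model of acetonitrile, the cyanomethyl member has a barrier of 39.8 kcal/mol and the 4-pyridyl member one of 31.4 kcal/mol; the gap is 8.4 kcal/mol, and the lower barrier is the 4-pyridyl member's. The change from the gas phase to the conductor-like model of acetonitrile moves the cyanomethyl member's barrier by -0.9 kcal/mol and the 4-pyridyl member's by -3.8 kcal/mol; the gap between the two, counted as the 4-pyridyl member's barrier less the cyanomethyl member's, changes from -5.5 kcal/mol to -8.4 kcal/mol, by 2.9 kcal/mol. Over 196 counted pairs, made of 106 reactions of this class, the same change of medium moves a barrier by 4.3 kcal/mol in the median and a pair's gap by 1.4 kcal/mol, sizes without sign; eight of ten gaps move by 3.1 kcal/mol or less; the order that is called in the gas phase, in 151 pairs, stands in the conductor-like model of acetonitrile in 140, is turned round in none and is too close to call in 11; the count takes in this pair too. Should a further pair of this class come up, take the gap in the gas phase as the estimate of the gap in the conductor-like model of acetonitrile, usually to within 3.1 kcal/mol; the barriers themselves move at least twice as far: 4.3 kcal/mol in the median against 1.4 kcal/mol; what is counted is what the change of medium does to a pair's gap, not the error of the continuum model. This pair's gap moves by 2.9 kcal/mol, within the allowance of 3.1 kcal/mol; the 4-pyridyl member has the lower barrier in the gas phase and in the conductor-like model of acetonitrile alike: the order holds.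

How often such an estimate holds was counted on some computed cases of the class; for further cases it may hold less often.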